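A: Start from the reactant side of `C[CH2:4][C:2](C)([NH2:9])[NH:5]C(=O)O>>C/[C:2]([NH2:9])=[N:5]/C(=O)O.C[CH3:4]`. One molecule stands there: C2 is a carbon with four single bonds, to a methyl group, to the ethyl group through C4, to the free amino nitrogen N9 and to the carbamic acid nitrogen N5, which bears H5.

B: Name the bonds that change as drawn.

A: C2-C4 breaks and N5-H5 breaks. C4-H5 forms, which gives ethane. C2-N5 rises to a double bond in the amidine that remains. C2, C4, H5 and N5 make up the four-membered ring of the transition state, and N9 stands outside that ring.

B: Two molecules come out. How do ethane and the amidine lie when the path stops?

A: In the calculation, at the product end of the path the product molecules lie side by side in one complex.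

A: Atom by atom, the IAO charge, at B3LYP-D3(BJ)/def2-SVP, in e at the reactant end of the path, then at the transition state, then at the product end: H5 0.27, 0.27, 0.13; N5 -0.34, -0.40, -0.43; C2 0.25, 0.36, 0.32; C4 -0.24, -0.53, -0.38; N9 -0.57, -0.40, -0.44.

B: C4 is the methylene carbon of the ethyl group, the atom that lets go of C2 and takes up H5.

A: For that carbon the calculation finds that C4 is more negative at the transition state than at either end of the path: by 0.29 e than at the reactant end, by 0.15 e than at the product end.

B: Now the amino group on C2.

A: Its nitrogen keeps both of its hydrogens and stays bonded to C2 throughout, and among the named atoms N9 has become more positive by 0.17 e on the way to the transition state, more than any other.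

B: And the five named atoms as a set?

A: Over C2, C4, N5, H5 and N9, taken together, the named atoms bear more charge, whatever its sign, at the transition state than at either end of the path.

A: Reactant end of the path, transition state, product end: in that order, the Wiberg orders (IAO basis, at B3LYP-D3(BJ)/def2-SVP) of the bonds that change: C4-H5 0.00, 0.28, 0.96; N5-H5 0.89, 0.53, 0.01; C2-C4 0.96, 0.25, 0.00; C2-N5 0.95, 1.10, 1.51; C2-N9 1.01, 1.44, 1.34.

B: Three of those bonds are made or broken in the drawing, all of them in the ring around H5.

A: The synchronicity at the transition state is 0.73: it is counted only over the bonds that form or break (C4-H5, N5-H5 and C2-C4), not over those that only change their order, and 1 would mean that all of them have gone through the same share of their change in bond order.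

B: Then the climb to the saddle point from the single molecule with the ethyl group still on C2.

A: The computed path has a barrier of 82.5 kcal/mol in electronic energy above the minimum at the reactant end of the path at ωB97M-V/def2-TZVP//B3LYP-D3(BJ)/def2-SVP in the gas phase.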